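Which number should I quote as the barrier for this step?

Let us begin with the structures in `COC(=O)C[NH2+:6][BH3-:9].c1csc([CH:7]=[O:1])c1>>COC(=O)C[NH:6][BH2:9].c1csc([CH2:7][OH:1])c1`. On the left, N6 carries a formal positive charge, two hydrogens including H6, and a methylene that leads to a methyl ester group. B9 sits on N6, carries a formal negative charge, and holds three hydrogens including H9. In the partner molecule, C7 is the aldehyde carbon, double-bonded to O1 and attached directly to a thiophene ring. The bonds H6-N6 and B9-H9 break, H6-O1 and H9-C7 form, and C7-O1 drops to a single bond.

The step drawn here, read from left to right, is a transfer of two hydrogens from an amine borane to a carbonyl group.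

The forecaster reasoned that the thiophene ring would conjugate with the carbonyl and make it a little less electrophilic. It expected the ester group to make H6 more acidic and the hydrogen on boron less hydridic. The forecaster judged that these two effects would partly cancel. It assumed a compact cyclic transition state with good charge complementarity. For the overall energy, the forecaster argued that the strong new H6-O1 bond and the relief of zwitterionic character would carry the reaction downhill. The aminoborane product was thought to gain only moderate stabilisation.

Now we need a fixed reference. The setting, unless another is named: electronic energy, ωB97M-V/def2-TZVP//B3LYP-D3(BJ)/def2-SVP, the gas phase, with a barrier measured from the separated molecules.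

From that reference the calculation gives an 8.6 kcal/mol barrier above the separated molecules, in electronic energy at ωB97M-V/def2-TZVP//B3LYP-D3(BJ)/def2-SVP in the gas phase. The blind forecast of 20.0 kcal/mol for the barrier in electronic energy above the separated molecules at ωB97M-V/def2-TZVP//B3LYP-D3(BJ)/def2-SVP in the gas phase lies 11.4 kcal/mol over the calculated value.

Every other number we meet belongs to this same saddle point. Zero-point energy is the vibrational energy that a molecule keeps even at absolute zero. Including it brings us to a 7.5 kcal/mol barrier above the separated molecules, in electronic energy with zero-point energy at ωB97M-V/def2-TZVP//B3LYP-D3(BJ)/def2-SVP in the gas phase. Enthalpy comes next, with a 6.8 kcal/mol barrier above the separated molecules, in enthalpy at ωB97M-V/def2-TZVP//B3LYP-D3(BJ)/def2-SVP in the gas phase.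

Free energy is the next kind to look at. Going from electronic energy to free energy (harmonic, 1 atm) at B3LYP-D3(BJ)/def2-SVP in the gas phase raises the barrier, counted from the separated molecules, by 11.5 kcal/mol. With the better level on top, the step has a 20.1 kcal/mol barrier above the separated molecules, in free energy (harmonic, 1 atm) at ωB97M-V/def2-TZVP//B3LYP-D3(BJ)/def2-SVP in the gas phase. The treatment of the low modes then matters, and it gives a 21.4 kcal/mol barrier above the separated molecules, in free energy (low modes after Grimme, 1 atm) at ωB97M-V/def2-TZVP//B3LYP-D3(BJ)/def2-SVP in the gas phase. Changing the standard state leads to an 18.2 kcal/mol barrier above the separated molecules, in free energy (harmonic, 1 M) at ωB97M-V/def2-TZVP//B3LYP-D3(BJ)/def2-SVP in the gas phase. The same change with the Grimme treatment leads to a 19.5 kcal/mol barrier above the separated molecules, in free energy (low modes after Grimme, 1 M) at ωB97M-V/def2-TZVP//B3LYP-D3(BJ)/def2-SVP in the gas phase.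

Last comes where the step leads. The path has a reaction energy that comes to -19.2 kcal/mol between the minima at the two ends of the path, in electronic energy at ωB97M-V/def2-TZVP//B3LYP-D3(BJ)/def2-SVP in the gas phase. The geometry method alone has a reaction energy that comes to -18.5 kcal/mol between the minima at the two ends of the path, in electronic energy at B3LYP-D3(BJ)/def2-SVP in the gas phase. The two sides have a reaction energy that comes to -17.7 kcal/mol between the separate, relaxed molecules of the two sides, in electronic energy at ωB97M-V/def2-TZVP//B3LYP-D3(BJ)/def2-SVP in the gas phase. The blind forecast of -12.0 kcal/mol for the reaction energy in electronic energy between the separate, relaxed molecules of the two sides at ωB97M-V/def2-TZVP//B3LYP-D3(BJ)/def2-SVP in the gas phase lies 5.7 kcal/mol over the calculated value.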